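`N[C:7](N[CH:9](O)[CH:2]=O)=[O:1]`

Four atoms carry every change in this step, and at the saddle point the reacting atoms C7, O1, C2 and C9 form a ring of four. What has to be known about them? Start with the connections in `N[C:7](N[CH:9](O)[CH:2]=O)=[O:1]`. C7 is the urea carbon, drawn with a double bond to O1 and bearing two nitrogen atoms. One of these nitrogen atoms leads on to C9, which holds a hydroxyl group and the aldehyde carbon C2.

Now read the product `N[C:7]1([O:1][CH:2]=O)N[CH:9]1O`. C9-C7 forms. C2-O1 forms. C9-C2 breaks. C7-O1 drops to a single bond. The aldehyde carbon has thereby left C9 and is attached to O1, where it reads as a formate ester. C7, C9 and the nitrogen between them make up a ring of three atoms in the drawn product.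

How high is the saddle point of such an exchange, and how far does the answer depend on the level that is asked? A number means nothing until its convention is fixed: what follows is electronic energy at B3LYP-D3(BJ)/def2-SVP in the gas phase wherever nothing else is named, with each barrier counted from the minimum at the reactant end of the path. The optimised structures then yield a barrier of 81.4 kcal/mol in electronic energy above the minimum at the reactant end of the path at B3LYP-D3(BJ)/def2-SVP in the gas phase. And where does the product lie? For the far end of the path the same calculation has a reaction energy in electronic energy between the minima at the two ends of the path at B3LYP-D3(BJ)/def2-SVP in the gas phase that comes to 40.9 kcal/mol.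

What is the share of the dispersion term in this? Single points leave it out and return a barrier of 82.2 kcal/mol in electronic energy above the minimum at the reactant end of the path at B3LYP/def2-SVP//B3LYP-D3(BJ)/def2-SVP in the gas phase. Stated as a shift, at B3LYP-D3(BJ)/def2-SVP, in electronic energy, the D3(BJ) dispersion term moves the barrier, counted from the minimum at the reactant end of the path, by 0.8 kcal/mol, which counts as about the same. The product end is treated likewise, with a reaction energy in electronic energy between the minima at the two ends of the path at B3LYP/def2-SVP//B3LYP-D3(BJ)/def2-SVP in the gas phase that comes to 40.6 kcal/mol.

What does the remaining level say of the same saddle point? A further single point supplies a barrier of 77.3 kcal/mol in electronic energy above the minimum at the reactant end of the path at M06-2X/def2-TZVP//B3LYP-D3(BJ)/def2-SVP in the gas phase. For the product it has a reaction energy in electronic energy between the minima at the two ends of the path at M06-2X/def2-TZVP//B3LYP-D3(BJ)/def2-SVP in the gas phase that comes to 34.4 kcal/mol. Against the level of the geometry, going from B3LYP-D3(BJ)/def2-SVP to M06-2X/def2-TZVP//B3LYP-D3(BJ)/def2-SVP, in electronic energy in the gas phase, lowers the barrier, counted from the minimum at the reactant end of the path, by 4.1 kcal/mol.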